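The first molecule, `CC[C:4]#[N+:9][N-:7]C`, is a chain of three reacting atoms. C4 carries an ethyl group and is drawn with a triple bond to N9, which bears the formal positive charge. N9 is joined to N7, which bears the formal negative charge and a methyl group. The second molecule, `C[C:5]#[C:1]Br`, is an alkyne with a bromine atom on C1 and a methyl group on C5.

The product, `CC[c:4]1[n:9][n:7](C)[c:5](C)[c:1]1Br`, is a five-membered ring. In it the carbon with the ethyl group is the neighbour of the carbon with the bromine, and the nitrogen with its methyl group is the neighbour of the carbon with the other methyl group. Two bonds are needed for that. C4-C1 forms, and N7-C5 forms. The drawn triple bonds at C4-N9 and C1-C5 both end up as ring bonds of the product.

Several things are open. Where do the atoms stand at the start of the stretch in which the bonds change, and what is the energy there? Where on that stretch does the transition state lie? How high is the barrier? How far have the two new bonds come at the top? Does the path pass through anything between the two ends?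

Two conventions come ahead of any number. For what follows, the level is B3LYP-D3(BJ)/def2-SVP in the gas phase and the energies are given in electronic energy, unless something else is named; a barrier is counted from the complex of the two partners. As for the measure of bonding, the bond orders are of Wiberg's kind, in the IAO basis.

Look at the reactant end of the path, at the two gaps that the ring has to close, one from the ethyl-bearing carbon to the bromine-bearing carbon and one from the methylated nitrogen to the methylated alkyne carbon. In the calculation, 1% into the stretch of the path in which the bonds change, the electronic energy at B3LYP-D3(BJ)/def2-SVP in the gas phase stands at 9.2 kcal/mol above the complex of the two partners; C4-C1 is 2.64 Å long (bond order 0.07), N7-C5 is 2.68 Å long (0.06).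

Where is the top? According to the computed path, the transition state lies at 18% of the stretch of the path in which the bonds change. Seen through the bonds themselves, judged by how far the bond changes have come, the transition state is early.

How high is that top? The optimised saddle point stands for a barrier in electronic energy above the complex of the two partners at B3LYP-D3(BJ)/def2-SVP in the gas phase that comes to 11.4 kcal/mol. A single-point energy on the same geometries yields a barrier in electronic energy above the complex of the two partners at ωB97M-V/def2-TZVP//B3LYP-D3(BJ)/def2-SVP in the gas phase that comes to 12.7 kcal/mol.

Has one of the two new bonds come further than the other at the saddle point? By the computed bond orders, C4-C1 and N7-C5 are about equally far along at the transition state.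

Beyond the top, the thing to ask of each bond is where on the stretch its change reaches the midpoint. For the carbon-carbon bond, C4-C1 reaches half of its change at 45% of the stretch of the path in which the bonds change. For the nitrogen-carbon bond, N7-C5 reaches half of its change at 58% of that stretch.

Is there a resting place on the way, or does the ring close in one go? On this the computed profile is plain: the path has a single stage.

What remains is the product end, where the two gaps of the start are ring bonds and the energy of the closed ring can be set against the complex. There, 100% into the stretch of the path in which the bonds change, the electronic energy at B3LYP-D3(BJ)/def2-SVP in the gas phase stands at 86.9 kcal/mol below the complex of the two partners; C4-C1 is 1.45 Å long (bond order 1.24), N7-C5 is 1.44 Å long (1.18).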